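The bonds that change are named by the atom labels of the reaction `C[S@@:7](=[O:9])[CH2:4][CH2:6]c1cccc(C#N)c1>>C[S:7][OH:9].N#Cc1cccc([CH:6]=[CH2:4])c1`. H6-C6 breaks, H6-O9 forms and C4-S7 breaks. As drawn, from left to right, this step is a sulfoxide syn elimination.

The reactant `C[S@@:7](=[O:9])[CH2:4][CH2:6]c1cccc(C#N)c1` is a neutral molecule in which a two-carbon chain links sulfur to a benzene ring. S7 carries three groups as drawn: a methyl group, the oxygen O9 through a double bond, and the methylene carbon C4. The sulfur is a stereocentre, and the drawn structure fixes its configuration. C4 is bonded to S7 and to C6 and carries two hydrogens, with no other substituent. C6 is a second methylene carbon: it is bonded to C4 and to the benzene ring, and it carries H6 and one other hydrogen. The carbon that bears H6 is therefore the one attached to the ring, and the carbon that bears sulfur stands next to it. The ring has a cyano group meta to the chain. No atom of that group carries a label, and none of its bonds is among those that change.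

The account of the step can be read from the labels. H6 moves from carbon to oxygen: H6-C6 breaks and H6-O9 forms. In the same step C4-S7 breaks, which detaches the sulfur from the chain. C6-C4 rises to a double bond, and S7-O9 drops to a single bond. One bond thus forms, two break, one carbon-carbon bond changes from single to double, and the sulfur-oxygen bond changes from double to single, all among the five named atoms, and one molecule becomes two. The first product, `C[S:7][OH:9]`, is methanesulfenic acid: S7 keeps its methyl group and O9, and O9 now carries the former H6. The sulfur in this product is drawn with two substituents and no stereocentre. The second product, `[CH2:4]=[CH:6]c1cccc(C#N)c1`, keeps the benzene ring and its cyano group in the meta relation. Its vinyl group consists of C6, attached to the ring and carrying one hydrogen, and C4, a terminal methylene carbon with two hydrogens.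

Energies are electronic, at B3LYP-D3(BJ)/def2-SVP in the gas phase, counted from the minimum at the reactant end of the path; how far a bond has come means the share made of its change in Wiberg bond order between the path's two ends. This step's barrier is 22.9 kcal/mol and its reaction energy +1.4 kcal/mol. At the saddle point H6-O9 measures 1.25 Å (bond order 0.44), H6-C6 measures 1.37 Å (bond order 0.43) and C4-S7 measures 2.28 Å (bond order 0.51). At the saddle point the three forming and breaking bonds have come 49% of their way on the mean; its class, 34 steps computed alike, has a median of 50%, with eight of ten from 49% to 52%: this step lies at the lower edge of that span, within a point of its end. Cut in two at their median reaction energy, +1.1 kcal/mol, these steps stand so: the half with the lower reaction energies has its saddle points at a median of 50%, the other half at 51%: within a point of each other: in this class the two halves do not part; this step is of the half with the higher reaction energies. Beside two other classes computed alike, from the most downhill on, each with its median reaction energy and the median of how far the bonds have come at its saddle points: a ring closure of an N-acyl nitrile imine to a 1,3,4-oxadiazole, 44 steps: -31.9 kcal/mol, 16%; a 1,3-shift of a silyl group from carbon to oxygen, 56 steps: -7.7 kcal/mol, 54%; this step's class, 34 steps: +1.1 kcal/mol, 50%. A next step of this step's class has 2 points to allow for around the class's median: eight of ten or more of its steps keep within that. Oxidised sulfur needs a larger basis than def2-SVP. On the same geometries the more reliable ωB97M-V/def2-TZVP gives this step a barrier of 33.0 kcal/mol and a reaction energy of +10.5 kcal/mol. At ωB97M-V/def2-TZVP the median reaction energy for this step's class would be about +10 kcal/mol in place of +1.1 kcal/mol. At ωB97M-V/def2-TZVP the median reaction energy for the ring closure of an N-acyl nitrile imine to a 1,3,4-oxadiazole would be about -41 kcal/mol in place of -31.9 kcal/mol.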